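`C[CH:9]1[NH:1][CH:6](C)[CH:8](C)[CH:5]1N`

What has to be known before a barrier for this step can be quoted? To begin with, the atoms among which the bonds change. At the saddle point the reacting atoms N1, C6, C8, C5 and C9 form a ring of five atoms. The reactant `C[CH:9]1[NH:1][CH:6](C)[CH:8](C)[CH:5]1N` carries a methyl group on C9, on C6 and on C8, and an amino group on C5. The whole step is `C[CH:9]1[NH:1][CH:6](C)[CH:8](C)[CH:5]1N>>C[CH-:9]/[NH+:1]=[CH:6]/C.C/[CH:8]=[CH:5]\N`.

What must happen to the bonds? C5-C9 breaks and C6-C8 breaks. Two fragments leave. One is `C[CH-:9]/[NH+:1]=[CH:6]/C`, in which N1 stays bonded to C9 and C6 and is drawn with a positive formal charge next to a negative one on C9; there C6-N1 rises to a double bond. The other is `C/[CH:8]=[CH:5]\N`, in which C5-C8 rises to a double bond and C5 keeps its amino group.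

A barrier is always a number at some level. The convention comes next: the level is B3LYP-D3(BJ)/def2-SVP in the gas phase and the energies are given in electronic energy, unless something else is named; a barrier is counted from the minimum at the reactant end of the path. The saddle point and the minima on both sides were optimised at that level, and every other level is a single point on those geometries. How high is the saddle point at the geometry's own level, and what does each of the other levels make of it?

The sceptic asks for all four values side by side: on the geometries optimised at B3LYP-D3(BJ)/def2-SVP, the saddle point's and those of the minima on both sides, the barrier in electronic energy above the minimum at the reactant end of the path in the gas phase comes to 60.6 kcal/mol at B3LYP-D3(BJ)/def2-SVP, 61.0 kcal/mol at B3LYP/def2-SVP, 69.0 kcal/mol at M06-2X/def2-TZVP and 73.2 kcal/mol at ωB97M-V/def2-TZVP.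

What does the step cost between its two ends? The geometry's own level yields a reaction energy of 52.1 kcal/mol in electronic energy between the minima at the two ends of the path at B3LYP-D3(BJ)/def2-SVP in the gas phase. The second level in the series gives a reaction energy of 49.1 kcal/mol in electronic energy between the minima at the two ends of the path at B3LYP/def2-SVP//B3LYP-D3(BJ)/def2-SVP in the gas phase. The next level in the series returns a reaction energy of 58.9 kcal/mol in electronic energy between the minima at the two ends of the path at M06-2X/def2-TZVP//B3LYP-D3(BJ)/def2-SVP in the gas phase. The remaining level comes out with a reaction energy of 63.3 kcal/mol in electronic energy between the minima at the two ends of the path at ωB97M-V/def2-TZVP//B3LYP-D3(BJ)/def2-SVP in the gas phase.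

How far does each barrier stand from that of the geometry's own level? The levels are taken in the same order. To start, in electronic energy in the gas phase, the change from B3LYP-D3(BJ)/def2-SVP to B3LYP/def2-SVP//B3LYP-D3(BJ)/def2-SVP moves the barrier, counted from the minimum at the reactant end of the path, by 0.4 kcal/mol, which counts as about the same. Then, in electronic energy in the gas phase, the change from B3LYP-D3(BJ)/def2-SVP to M06-2X/def2-TZVP//B3LYP-D3(BJ)/def2-SVP raises the barrier, counted from the minimum at the reactant end of the path, by 8.4 kcal/mol. To close the series, in electronic energy in the gas phase, the change from B3LYP-D3(BJ)/def2-SVP to ωB97M-V/def2-TZVP//B3LYP-D3(BJ)/def2-SVP raises the barrier, counted from the minimum at the reactant end of the path, by 12.6 kcal/mol.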